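In `[BH3-:3][NH3+:9].Fc1cccc(C[CH:5]=[O:4])c1>>[BH2:3][NH2:9].Fc1cccc(C[CH2:5][OH:4])c1`, H9-O4 and H3-C5 are the bonds that form. H9-N9 and B3-H3 are the bonds that break. The step drawn here, read from left to right, is a transfer of two hydrogens from an amine borane to a carbonyl group.

What supplies the two hydrogens? It is `[BH3-:3][NH3+:9]`, a boron atom, B3, bonded directly to a nitrogen atom, N9, with three hydrogens on each. The molecule holds no other heavy atoms. As drawn, B3 carries a formal negative charge and N9 a formal positive charge, and the molecule as a whole is neutral.

Which of those hydrogens take part? Of the three on B3, one is named H3. Of the three on N9, one is named H9. The other two on each atom stay where they are.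

What receives them? The partner is the aldehyde `[O:4]=[CH:5]Cc1cccc(F)c1`. Its carbonyl carbon, C5, is double-bonded to O4 and bears one hydrogen and a methylene group. That methylene group links to a benzene ring of six carbons, and a fluorine atom stands on the ring, meta to the side chain. The ring, the fluorine atom and the methylene group have no bond on the list of those that change.

Which atom takes which hydrogen? H3 passes from boron to C5, and H9 passes from nitrogen to O4. Both hydrogens leave a bonded pair of atoms, B3 and N9, and both arrive on a bonded pair, C5 and O4.

What is new in the products? C5-O4 drops to a single bond. In the alcohol `[OH:4][CH2:5]Cc1cccc(F)c1`, C5 now bears the former H3 and O4 bears the former H9 as a hydroxyl group. In `[BH2:3][NH2:9]`, B3 and N9 each bear two hydrogens, and neither atom has a formal charge.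

Electronic energies in the gas phase, barriers from the complex of the two partners; both levels on geometries from B3LYP-D3(BJ)/def2-SVP. The barriers here count from the complex to which the two molecules first bind: at B3LYP-D3(BJ)/def2-SVP it lies 14.7 kcal/mol below them, and from them the barrier would read -5.5 kcal/mol, a negative number. Keep basis-set superposition in mind: with a double-zeta basis, partners that sit close use each other's basis functions, so the complex and the saddle point both come out a few kcal/mol too low relative to the separated molecules.

The barrier of this step: 9.2 kcal/mol at B3LYP-D3(BJ)/def2-SVP; 13.4 kcal/mol at ωB97M-V/def2-TZVP; the move, +4.2 kcal/mol. Among the 155 steps of its class computed alike the median move is +3.4 kcal/mol; between +2.4 kcal/mol and +4.3 kcal/mol lie eight of ten: this step lies inside that span. A next step of this class computed alike: its barrier at B3LYP-D3(BJ)/def2-SVP plus the class's median, give or take 1.0 kcal/mol, is what to expect at ωB97M-V/def2-TZVP: it held in eight of ten or more of these steps. This step's own sum, 12.6 kcal/mol, misses its barrier at ωB97M-V/def2-TZVP by 0.8 kcal/mol: within the allowance; with nothing added the two barriers lie 4.2 kcal/mol apart; this step is one of the 155 steps counted.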